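`CC(C)[C:7]#[N+:8][O-:5].C[C:2](CO)=[CH2:4]`

Take the ring of five atoms in which the bonds change, C7, N8, O5, C2 and C4, and keep your eye on it as you read the step: `CC(C)[C:7]#[N+:8][O-:5].C[C:2](CO)=[CH2:4]>>CC(C)[C:7]1=[N:8][O:5][C@:2](C)(CO)[CH2:4]1`. The step drawn here, read from left to right, is a 1,3-dipolar cycloaddition of a nitrile oxide to an alkene.

What do you have on the reactant side? One molecule is the nitrile oxide `CC(C)[C:7]#[N+:8][O-:5]`. Its C7-N8 bond is drawn triple, N8 carries a formal positive charge, O5 carries a formal negative charge, and an isopropyl group stands on C7. The other molecule is the alkene `[CH2:4]=[C:2](C)CO`, with its double bond between C2 and C4. C4 is a bare methylene end, while C2 bears a methyl group and a hydroxymethyl group.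

And on the product side? You have one molecule, `CC(C)[C:7]1=[N:8][O:5][C@:2](C)(CO)[CH2:4]1`, and it carries no formal charges. Which bonds are new? Two bonds form: C7-C4 forms between the nitrile carbon and the methylene end of the alkene, and O5-C2 forms between the oxide oxygen and the substituted alkene carbon. Which bonds are lost? No pair of atoms comes apart as drawn. C4-C2 drops to a single bond, and C7-N8 is drawn as a double bond on the product side. C2 is a stereocentre in the product, and the drawing gives it one defined configuration.

In this class two molecules become one; a reaction energy here is the product side's energy less the reactant side's, taken between the separate, relaxed molecules of the two sides; the level is B3LYP-D3(BJ)/def2-SVP in the gas phase, for geometries and harmonic frequencies too; free energies are for ideal gases at 298.15 K, each species at 1 atm. This step's reaction energy: -49.0 kcal/mol in electronic energy, -30.8 kcal/mol in free energy; the correction is +18.2 kcal/mol. Two molecules end as one, so free motion has turned into vibration: the entropy term alone comes to +15.5 kcal/mol; zero-point energy and thermal enthalpy make up the other +2.7 kcal/mol of the correction. Class aside, over 22,021 computed steps in which two molecules become one, none larger than 28 non-hydrogen atoms, +18.1 kcal/mol is the median correction, and from +16.1 kcal/mol to +19.7 kcal/mol lie four in five; without a class to go by, the estimate is the electronic reaction energy plus 18.1 kcal/mol, give or take 2.0 kcal/mol. That count is mostly of cycloadditions, though, and a whole class of any kind can lie outside its margin, often at about 15 kcal/mol. For the 1,539 steps counted in this class alone the correction has a median of +17.3 kcal/mol and spans +15.4 kcal/mol to +18.5 kcal/mol in four cases of five; this step's own correction lies inside that range. To estimate the reaction energy in free energy of a further step of this class, add 17.3 kcal/mol to its electronic reaction energy and allow 1.9 kcal/mol (how far that range reaches from its median); both margins are on the correction between the two kinds of energy, neither on the level's own error. For this step the coarser estimate is -30.9 kcal/mol, the computed value -30.8 kcal/mol: 0.1 kcal/mol away, inside the coarser rule's margin of 2.0 kcal/mol. With the class known, -49.0 kcal/mol plus 17.3 kcal/mol comes to -31.7 kcal/mol, which leaves 0.9 kcal/mol to the computed -30.8 kcal/mol, inside the class's margin of 1.9 kcal/mol; of the two the rule by the count of molecules lands nearer.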